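`CO[c:8]1[cH:1][cH:5]o[cH:6]1.CC(=O)/[CH:7]=[CH:2]/Cl`

Start with the ring in which everything changes: at the saddle point the reacting atoms C5, C1, C8, C6, C7 and C2 form a ring of six, in the endo arrangement, with the acetyl carbonyl s-cis to the reacting double bond beside it. What has to be known about the drawn structures? One partner is `CO[c:8]1[cH:1][cH:5]o[cH:6]1`, a furan with a methoxy group on C8. The other is `CC(=O)/[CH:7]=[CH:2]/Cl`, an alkene whose C7 carries the acetyl group and whose C2 carries the chlorine. The labelled reaction is `CO[c:8]1[cH:1][cH:5]o[cH:6]1.CC(=O)/[CH:7]=[CH:2]/Cl>>CO[C:8]1=[CH:1][C@@H:5]2O[C@H:6]1[C@H:7](C(C)=O)[C@H:2]2Cl`.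

Which bonds must change? C5-C2 forms and C6-C7 forms. Inside the furan, C5-C1 drops to a single bond and C8-C6 drops to a single bond, while C1-C8 rises to a double bond. In the alkene, C2-C7 drops to a single bond. The product `CO[C:8]1=[CH:1][C@@H:5]2O[C@H:6]1[C@H:7](C(C)=O)[C@H:2]2Cl` keeps the ring oxygen as a bridge between C5 and C6.

How high is the saddle point, and what does the answer depend on? A barrier means nothing until its convention is fixed. Here the level is B3LYP-D3(BJ)/def2-SVP in the gas phase and the energies are given in electronic energy, unless something else is named; a barrier is counted from the separated molecules. The saddle point and the minima on both sides were optimised at that level, and every other level is a single point on those structures. With the geometry's own level the calculation finds an 8.8 kcal/mol barrier in electronic energy above the separated molecules at B3LYP-D3(BJ)/def2-SVP in the gas phase. What lies on the product side? The same treatment gives a reaction energy of -16.5 kcal/mol in electronic energy between the separate, relaxed molecules of the two sides at B3LYP-D3(BJ)/def2-SVP in the gas phase.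

What happens to the number if only the basis set is exchanged? The single points yield a 7.9 kcal/mol barrier in electronic energy above the separated molecules at B3LYP-D3(BJ)/6-31G(d)//B3LYP-D3(BJ)/def2-SVP in the gas phase. As for the shift, set against B3LYP-D3(BJ)/def2-SVP, B3LYP-D3(BJ)/6-31G(d)//B3LYP-D3(BJ)/def2-SVP moves the barrier, counted from the separated molecules, by 0.8 kcal/mol, which counts as about the same, both in electronic energy in the gas phase. The product side comes out as a reaction energy of -19.2 kcal/mol in electronic energy between the separate, relaxed molecules of the two sides at B3LYP-D3(BJ)/6-31G(d)//B3LYP-D3(BJ)/def2-SVP in the gas phase.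

What does a level with another name say of the same structures? The next one returns a 9.9 kcal/mol barrier in electronic energy above the separated molecules at PBE0-D3(BJ)/def2-TZVP//B3LYP-D3(BJ)/def2-SVP in the gas phase. In the comparison, set against B3LYP-D3(BJ)/def2-SVP, PBE0-D3(BJ)/def2-TZVP//B3LYP-D3(BJ)/def2-SVP raises the barrier, counted from the separated molecules, by 1.1 kcal/mol, both in electronic energy in the gas phase. It comes with a reaction energy of -21.6 kcal/mol in electronic energy between the separate, relaxed molecules of the two sides at PBE0-D3(BJ)/def2-TZVP//B3LYP-D3(BJ)/def2-SVP in the gas phase.

One level remains to be asked. Its answer for the product side is a reaction energy of -21.4 kcal/mol in electronic energy between the separate, relaxed molecules of the two sides at ωB97M-V/def2-TZVP//B3LYP-D3(BJ)/def2-SVP in the gas phase. For the saddle point it returns a 13.9 kcal/mol barrier in electronic energy above the separated molecules at ωB97M-V/def2-TZVP//B3LYP-D3(BJ)/def2-SVP in the gas phase. How large is the shift this time? Set against B3LYP-D3(BJ)/def2-SVP, ωB97M-V/def2-TZVP//B3LYP-D3(BJ)/def2-SVP raises the barrier, counted from the separated molecules, by 5.1 kcal/mol, both in electronic energy in the gas phase.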